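Which bonds have to be made and broken in `C[C:4](=[O:5])[SiH2:6]c1ccc(Cl)cc1>>C[C:4][O:5][SiH2:6]c1ccc(Cl)cc1`? As drawn, from left to right, this step is a 1,2-shift of silicon from carbon to oxygen in an acylsilane. You have to make one bond, Si6-O5, and you have to break one, Si6-C4.

Start on the left: what molecule do you have there? It is an acylsilane in which C4 carries a methyl group, a double bond to O5 and a single bond to Si6. And what sits on the silicon? Si6 carries two hydrogens and a benzene ring, with a chlorine para to the silicon on that ring.

Now the right side: what molecule is that? It is a siloxycarbene. Count the bonds at C4 and you find four on the left, with the double bond taken as two, and two on the right: one to the methyl group and one to O5. C4 bears no hydrogen on either side. What does O5 hold? On the left it has its double bond to C4 alone. On the right it has single bonds to C4 and Si6, as C4-O5 drops to a single bond. Si6 has O5 as its partner on this side, in the place that C4 held on the left.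

Each reaction energy is taken between the reactant and the product, each at its lowest located minimum; both levels are run on one set of geometries, from B3LYP-D3(BJ)/def2-SVP; all energies are electronic energies in the gas phase. For this step the calculation gives a reaction energy of 31.8 kcal/mol at B3LYP/def2-SVP and of 32.7 kcal/mol at B3LYP-D3(BJ)/def2-SVP; the shift is +0.9 kcal/mol. For this class (105 counted steps), the same change of level shifts the reaction energy by +1.8 kcal/mol in the median, by +0.9 kcal/mol to +2.8 kcal/mol in eight of ten; this step, one of those counted, lies at the lower end of that span. As to a further step of the class, add 1.8 kcal/mol to the value at B3LYP/def2-SVP, and the result estimates its reaction energy at B3LYP-D3(BJ)/def2-SVP, give or take 1.0 kcal/mol, as far as that span reaches from the median; what the margin covers is the shift's spread among the counted steps, not the error of either level. For this step the rule yields 31.8 kcal/mol plus 1.8 kcal/mol, that is 33.6 kcal/mol; the value computed at B3LYP-D3(BJ)/def2-SVP is 32.7 kcal/mol; the difference, 0.9 kcal/mol, is inside the margin.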